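`CC(=O)[C:5]#[N+:6][O-:9].CC(C)O[CH:3]=[CH2:2]`

An acetyl group sits on C5 and an isopropoxy group on C3 in `CC(=O)[C:5]#[N+:6][O-:9].CC(C)O[CH:3]=[CH2:2]>>CC(=O)[C:5]1=[N:6][O:9][CH2:2][C@@H:3]1OC(C)C`. The step drawn here, read from left to right, is a 1,3-dipolar cycloaddition of a nitrile oxide to an alkene.

What are the two reactants? The nitrile oxide `CC(=O)[C:5]#[N+:6][O-:9]` has the chain C5, N6, O9, with C5 triply bonded to N6; N6 bears a formal positive charge and O9 a formal negative one. The alkene `[CH2:2]=[CH:3]OC(C)C` has its double bond between C3 and C2. C3 bears one hydrogen beside its ether oxygen, and C2 is a methylene end.

Which bonds change? Two bonds form: C5-C3 joins the carbon of the nitrile oxide to the oxygen-bearing alkene carbon, and O9-C2 joins the oxygen of the nitrile oxide to the methylene end. C3-C2 drops to a single bond. C5-N6 is drawn triple on the left and double on the right.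

What does the product look like? In `CC(=O)[C:5]1=[N:6][O:9][CH2:2][C@@H:3]1OC(C)C` the ring runs C5, N6, O9, C2, C3 and back to C5, and no atom carries a formal charge. C3 is drawn as a stereocentre, with one hydrogen and the isopropoxy group on it.

The zero of every barrier is the separated molecules; the structures are the gas-phase ones throughout, and a solvent model is laid on them in single-point calculations; the level is B3LYP-D3(BJ)/def2-SVP throughout, and the kind of energy is electronic. This step's barrier is 10.5 kcal/mol in the gas phase and 11.2 kcal/mol in a conductor-like polarizable continuum model of acetonitrile: a change of +0.7 kcal/mol. Taking the 1,540 counted steps of the class together, the median shift of the barrier is +1.6 kcal/mol; eight of ten lie between +0.8 kcal/mol and +3.0 kcal/mol; this step is one of the counted; it lies below that span. Where a further step of this class comes in, add 1.6 kcal/mol to the value in the gas phase, and the result estimates that step's barrier in the conductor-like model of acetonitrile; that estimate has a margin of 1.4 kcal/mol, the span's greatest distance from the median; the margin takes up the spread of the shift: how near a continuum model comes to a real solvent is another matter; more than half of the median shift is margin here (1.4 kcal/mol of 1.6 kcal/mol): the direction carries to a further step, the size much less so. This step's barrier by the rule is 10.5 kcal/mol plus 1.6 kcal/mol, which is 12.1 kcal/mol; computed in the conductor-like model of acetonitrile, the barrier is 11.2 kcal/mol, a distance of 0.9 kcal/mol, inside the margin; without the 1.6 kcal/mol of the rule the gap is 0.7 kcal/mol, the smaller of the two: here the 1.6 kcal/mol takes the estimate further off; a step past the span's end nearer the median may still be inside the margin, which goes by the longer side.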